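Which bonds have to be made and broken in `FC(F)(F)C[C@:7]1([F:8])[N:5]=[N:9]1>>FC(F)(F)C[C:7][F:8].[N:5]#[N:9]`? C7-N5 and C7-N9 have to break, and no pair of atoms that stands apart on the left has to be joined on the right. As drawn, from left to right, this step is a loss of dinitrogen from a diazirine to a carbene. What do you start from? You start from `FC(F)(F)C[C:7]1([F:8])[N:5]=[N:9]1`, a three-membered ring of C7, N5 and N9, with N5 and N9 joined by a double bond. What else does C7 carry? It carries the fluorine F8 and a methylene carbon, and that methylene carbon bears a trifluoromethyl group. Now read the right-hand side, where you find two separate molecules. One is `[F:8][C:7]CC(F)(F)F`, in which C7 has two bonded partners, F8 and the methylene carbon. The other is `[N:5]#[N:9]`, in which you see N5-N9 drawn as a triple bond.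

The geometries come from B3LYP-D3(BJ)/def2-SVP and stay the same at both levels; the comparison is of electronic energies in the gas phase; by reaction energy is meant the difference between the separate, relaxed molecules of the two sides. From M06-2X/def2-TZVP to ωB97M-V/def2-TZVP this step's reaction energy goes from 10.1 kcal/mol to 7.4 kcal/mol: the reaction energy shifts by -2.7 kcal/mol. Over 107 counted steps of this class, the shift has its median at -2.6 kcal/mol; -2.9 kcal/mol to -1.8 kcal/mol holds eight of ten; this step, one of those counted, lies inside that span. Given a further step of the class, the class's rule gives that step's reaction energy at ωB97M-V/def2-TZVP as the one at M06-2X/def2-TZVP less 2.6 kcal/mol, usually to within 0.8 kcal/mol (how far that span reaches from its median); such a margin covers the move from one level to the other and says nothing of the error left at the second. On this step: 10.1 kcal/mol less 2.6 kcal/mol gives 7.5 kcal/mol; the value computed at ωB97M-V/def2-TZVP is 7.4 kcal/mol; the difference, 0.1 kcal/mol, is inside the margin.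

How often such an estimate holds was counted on some computed cases of the class; for further cases it may hold less often.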